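`O=[C:6]=[C:3](Cl)Cl.CC[C:2]#[C:4]c1ccco1`

In the ketene, C6 is the carbonyl carbon, doubly bonded to both oxygen and C3, and C3 carries two chlorine atoms. In the alkyne, C2 carries an ethyl group and C4 carries a furan ring. The step as drawn reads `O=[C:6]=[C:3](Cl)Cl.CC[C:2]#[C:4]c1ccco1>>CC[C:2]1=[C:4](c2ccco2)[C:6](=O)[C:3]1(Cl)Cl`. The step drawn here, read from left to right, is a [2+2] cycloaddition of a ketene with an alkyne to a cyclobutenone. C3-C2 and C6-C4 are the new bonds, C2-C4 drops from a triple to a double bond, and C3-C6 drops to a single bond. The product is a four-membered ring with a carbonyl group, a carbon bearing two chlorine atoms and a ring double bond. The ethyl group stays on C2, the furan ring stays on C4, and the furan ring is drawn alike on both sides.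

How high is the climb from the separated molecules to the saddle point? Does one number describe it, or several? How far apart do these numbers stand when the bare electronic energy gives way to other kinds of energy? And what becomes of the barrier when the geometries stay fixed and the level of theory is exchanged?

Unless something else is named, an energy here is an electronic energy at ωB97M-V/def2-TZVP on geometries from B3LYP-D3(BJ)/def2-SVP in the gas phase and a barrier is counted from the separated molecules. The calculation assigns the step a barrier that comes to 12.3 kcal/mol above the separated molecules, in electronic energy at ωB97M-V/def2-TZVP//B3LYP-D3(BJ)/def2-SVP in the gas phase. With zero-point energy included, the step shows a barrier that comes to 12.4 kcal/mol above the separated molecules, in electronic energy with zero-point energy at ωB97M-V/def2-TZVP//B3LYP-D3(BJ)/def2-SVP in the gas phase.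

The enthalpy of activation is the difference in enthalpy between the saddle point and the separated molecules, the heat taken up at constant pressure in reaching that point. For this step the value is a barrier that comes to 12.2 kcal/mol above the separated molecules, in enthalpy at ωB97M-V/def2-TZVP//B3LYP-D3(BJ)/def2-SVP in the gas phase. Against the bare electronic energy, the barrier, counted from the separated molecules, moves by 0.1 kcal/mol when enthalpy takes the place of electronic energy at B3LYP-D3(BJ)/def2-SVP in the gas phase: the two values count as about the same.

Free energy is the next kind, and the step has a barrier that comes to 24.8 kcal/mol above the separated molecules, in free energy (harmonic, 1 atm) at ωB97M-V/def2-TZVP//B3LYP-D3(BJ)/def2-SVP in the gas phase. As a shift, the barrier, counted from the separated molecules, rises by 12.5 kcal/mol when free energy (harmonic, 1 atm) takes the place of electronic energy at B3LYP-D3(BJ)/def2-SVP in the gas phase. The treatment of low modes is a further setting, and with it the step has a barrier that comes to 26.0 kcal/mol above the separated molecules, in free energy (low modes after Grimme, 1 atm) at ωB97M-V/def2-TZVP//B3LYP-D3(BJ)/def2-SVP in the gas phase. The standard state is the last setting on this scale. The harmonic treatment then gives a barrier that comes to 23.0 kcal/mol above the separated molecules, in free energy (harmonic, 1 M) at ωB97M-V/def2-TZVP//B3LYP-D3(BJ)/def2-SVP in the gas phase. The low-mode treatment gives a barrier that comes to 24.1 kcal/mol above the separated molecules, in free energy (low modes after Grimme, 1 M) at ωB97M-V/def2-TZVP//B3LYP-D3(BJ)/def2-SVP in the gas phase.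

The level of theory is the remaining question. With the saddle point and the minima on both sides kept as optimised at B3LYP-D3(BJ)/def2-SVP, the barrier in electronic energy above the separated molecules in the gas phase comes to 7.1 kcal/mol at B3LYP-D3(BJ)/def2-SVP, 10.7 kcal/mol at M06-2X/6-311+G(d,p), 12.9 kcal/mol at M06-2X/def2-TZVP, 11.2 kcal/mol at ωB97X-D/6-311+G(d,p) and 12.3 kcal/mol at ωB97M-V/def2-TZVP. Measured from the level of the geometries themselves, in electronic energy in the gas phase, the change from B3LYP-D3(BJ)/def2-SVP to M06-2X/6-311+G(d,p)//B3LYP-D3(BJ)/def2-SVP raises the barrier, counted from the separated molecules, by 3.6 kcal/mol. With the same functional on the other basis set, in electronic energy in the gas phase, the change from B3LYP-D3(BJ)/def2-SVP to M06-2X/def2-TZVP//B3LYP-D3(BJ)/def2-SVP raises the barrier, counted from the separated molecules, by 5.8 kcal/mol. For the remaining functional, in electronic energy in the gas phase, the change from B3LYP-D3(BJ)/def2-SVP to ωB97X-D/6-311+G(d,p)//B3LYP-D3(BJ)/def2-SVP raises the barrier, counted from the separated molecules, by 4.1 kcal/mol.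

Where does the step lead from the saddle point? The path has a reaction energy of -56.0 kcal/mol between the minima at the two ends of the path, in electronic energy at B3LYP-D3(BJ)/def2-SVP in the gas phase. The step shows a reaction energy of -55.4 kcal/mol between the minima at the two ends of the path, in electronic energy at ωB97M-V/def2-TZVP//B3LYP-D3(BJ)/def2-SVP in the gas phase.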